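What is the barrier of this step, and how far does its number depend on the kind of energy quoted? In `CC[C:6](=[C:3]=[O:1])[C:9](C)=[O:7].CS(=O)(=O)/[N:5]=[CH:2]/C>>CC[C:6]1=[C:9](C)[O:7][C@@H:2](C)[N:5](S(C)(=O)=O)[C:3]1=[O:1]`, the ketene carbon C3 carries O1 and is bound to C6, which bears an ethyl group and the ketone carbon C9, itself carrying a methyl group and O7; in the other molecule, the imine carbon C2 bears a methyl group and a hydrogen, and N5 bears a methylsulfonyl group. Two new bonds form, O7-C2 and C3-N5. In the same step, C9-C6 rises to a double bond, and O7-C9, C6-C3 and C2-N5 each drop to a single bond. The product holds a six-membered ring with one oxygen and one nitrogen in it.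

As drawn, from left to right, this step is a [4+2] cycloaddition of an alpha-oxoketene with an imine to a 2,3-dihydro-1,3-oxazin-4-one.

The forecaster expected a low barrier because the carbon-carbon pi bond of the ketene should be weak and highly polarized. It reasoned that little geometric distortion would be needed, since the four-atom unit from O7 to C3 should already be planar and conjugated. A strongly downhill step was expected as well, since two strong single bonds would replace the ketene carbon-carbon double bond and the imine double bond. An amide and an enol ether should also appear in the product.

The level is ωB97M-V/def2-TZVP//B3LYP-D3(BJ)/def2-SVP in the gas phase and the energies are given in electronic energy, unless something else is named; a barrier is counted from the separated molecules. For this saddle point the calculation finds a barrier of 7.4 kcal/mol in electronic energy above the separated molecules at ωB97M-V/def2-TZVP//B3LYP-D3(BJ)/def2-SVP in the gas phase. The blind forecast of 12.0 kcal/mol for the barrier in electronic energy above the separated molecules at ωB97M-V/def2-TZVP//B3LYP-D3(BJ)/def2-SVP in the gas phase came out 4.6 kcal/mol too high.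

The zero-point correction brings a barrier of 8.9 kcal/mol in electronic energy with zero-point energy above the separated molecules at ωB97M-V/def2-TZVP//B3LYP-D3(BJ)/def2-SVP in the gas phase. Enthalpy stands next with a barrier of 8.2 kcal/mol in enthalpy above the separated molecules at ωB97M-V/def2-TZVP//B3LYP-D3(BJ)/def2-SVP in the gas phase. Free energy then shows a barrier of 23.1 kcal/mol in free energy (harmonic, 1 atm) above the separated molecules at ωB97M-V/def2-TZVP//B3LYP-D3(BJ)/def2-SVP in the gas phase. The treatment of the low modes gives a barrier of 23.7 kcal/mol in free energy (low modes after Grimme, 1 atm) above the separated molecules at ωB97M-V/def2-TZVP//B3LYP-D3(BJ)/def2-SVP in the gas phase.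

The standard state of a free energy for dissolved species fixes each species at a reference concentration, a molar one, in place of a reference pressure. On that reference the harmonic treatment gives a barrier of 21.2 kcal/mol in free energy (harmonic, 1 M) above the separated molecules at ωB97M-V/def2-TZVP//B3LYP-D3(BJ)/def2-SVP in the gas phase, and the low-mode treatment gives a barrier of 21.8 kcal/mol in free energy (low modes after Grimme, 1 M) above the separated molecules at ωB97M-V/def2-TZVP//B3LYP-D3(BJ)/def2-SVP in the gas phase.

The path ends with a reaction energy in electronic energy between the minima at the two ends of the path at ωB97M-V/def2-TZVP//B3LYP-D3(BJ)/def2-SVP in the gas phase that comes to -25.7 kcal/mol. The same two minima carry a reaction energy in electronic energy between the minima at the two ends of the path at B3LYP-D3(BJ)/def2-SVP in the gas phase that comes to -27.3 kcal/mol. The separate molecules show a reaction energy in electronic energy between the separate, relaxed molecules of the two sides at ωB97M-V/def2-TZVP//B3LYP-D3(BJ)/def2-SVP in the gas phase that comes to -34.4 kcal/mol. The blind forecast of -35.0 kcal/mol for the reaction energy in electronic energy between the separate, relaxed molecules of the two sides at ωB97M-V/def2-TZVP//B3LYP-D3(BJ)/def2-SVP in the gas phase came out 0.6 kcal/mol too low, which counts as a hit.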